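`C/C(N)=C(\C)[CH:3](C)[OH:8]`

The bonds of this step change in a ring of four atoms at the saddle point, C3, O8, H8 and H3, and the reaction as drawn is `C/C(N)=C(\C)[CH:3](C)[OH:8]>>C/C(N)=C(\C)[C:3](C)=[O:8].[H][H]`.

The bonds that change in this step: a hydrogen-hydrogen bond forms, a carbon-hydrogen bond breaks, a hydrogen-oxygen bond breaks and a carbon-oxygen single bond becomes a double bond; the members of its class, steps that start from one molecule, drawn from two public data sets and recomputed here, share this pattern. In the steps of one class the same bonds change and the same ones share an atom; the members have at most 9 non-hydrogen atoms.

What is the starting molecule? It is an open-chain secondary alcohol, `C/C(N)=C(\C)C(C)O`, with a carbon-carbon double bond right beside the alcohol carbon.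

What sits at the reacting atoms? C3 carries four partners: O8, H3, a methyl group and one carbon of the double bond. O8 carries C3 and H8. That carbon of the double bond also bears a methyl group, and the other carbon of the double bond bears a methyl group and an amino group.

Which bonds change, and between which atoms? H3 stands on C3 and H8 on O8, the two neighbouring heavy atoms of the ring. C3-H3 breaks, O8-H8 breaks, H8-H3 forms, and C3-O8 rises to a double bond. Two bonds break and one forms, all within the single starting molecule.

What is new in the products? One product, `C[C:3](=[O:8])/C(C)=C(/C)N`, is a ketone with C3 as its carbonyl carbon, bearing O8, its methyl group and the alkene carbon. Its two double bonds now adjoin along the chain. The other product, `[H][H]`, is dihydrogen, made of H8 and H3.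

One level throughout, B3LYP-D3(BJ)/def2-SVP, geometries and harmonic frequencies included; 298.15 K, an ideal gas at 1 atm; in this class one molecule passes through the saddle point; each barrier is taken from the minimum at the reactant end of the path. To the electronic barrier are added the changes in zero-point energy and thermal enthalpy and the entropy term, which is minus the temperature times the change in entropy. A correction of -7.6 kcal/mol leads from this step's barrier of 68.6 kcal/mol in electronic energy to 61.0 kcal/mol in free energy. -0.2 kcal/mol is the entropy term by itself: translation and nearly all rotation of the single molecule carry through to the saddle point unchanged. 102 steps counted for the class: a median correction of -5.9 kcal/mol, four in five between -6.9 kcal/mol and -5.4 kcal/mol; this step's correction lies under that range. With only the electronic barrier of a further step in hand: take off 5.9 kcal/mol, keep 1.0 kcal/mol as margin; at least four of five counted steps lay inside. Tried on this step: 68.6 kcal/mol with 5.9 kcal/mol taken off comes to 62.7 kcal/mol; the calculation gives 61.0 kcal/mol: 1.7 kcal/mol off, outside the margin. B3LYP-D3(BJ)/def2-SVP puts this step's electronic barrier too low: on the same geometries ωB97M-V/def2-TZVP gives 75.6 kcal/mol.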